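Student: How high is the barrier when this diazo compound adds to the trifluoromethyl alkyne, and how does the figure depend on the way it is quoted?

Tutor: Start with the drawing, `CC[CH:4]=[N+:9]=[N-:7].FC(F)(F)[C:8]#[CH:2]>>CC[C@H:4]1[N:9]=[N:7][C:8](C(F)(F)F)=[CH:2]1`. In `CC[CH:4]=[N+:9]=[N-:7]` the carbon C4 carries a hydrogen and an ethyl group and is joined to N9, which is joined to the end nitrogen N7. In `FC(F)(F)[C:8]#[CH:2]` the carbon C8 bears the trifluoromethyl group, and C2 bears only a hydrogen. Two bonds form: C4-C2 is a new bond, and N7-C8 is a new bond. The product `CC[C@H:4]1[N:9]=[N:7][C:8](C(F)(F)F)=[CH:2]1` has a ring of five atoms in which C4 keeps its hydrogen and its ethyl group.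

A forecaster who saw only these structures expected both bonds to close in one transition state. It reasoned that C4 is the nucleophilic end of the dipole, helped somewhat by the ethyl group. It thought that the trifluoromethyl group pulls electrons away and leaves C2 as the electron-poorer carbon of the alkyne, so that the drawn pairing should be the matched one. The forecaster assumed that the groups would get in each other's way very little. The barrier was expected to lie below that of an alkyne lacking such a group. For the reaction energy, the forecaster argued that two pi bonds are traded for two sigma bonds, which should release much energy, while the product's lack of cyclic delocalisation should hold some back.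

Before any figure, the convention: energies are given in electronic energy at ωB97M-V/def2-TZVP//B3LYP-D3(BJ)/def2-SVP in the gas phase, unless something else is named, and a barrier is counted from the separated molecules. For this saddle point the calculation gives a barrier in electronic energy above the separated molecules at ωB97M-V/def2-TZVP//B3LYP-D3(BJ)/def2-SVP in the gas phase that comes to 8.6 kcal/mol. On the height of the climb, the blind forecast of 11.0 kcal/mol for the barrier in electronic energy above the separated molecules at ωB97M-V/def2-TZVP//B3LYP-D3(BJ)/def2-SVP in the gas phase was 2.4 kcal/mol too high. The other side of the step comes with a reaction energy of -63.7 kcal/mol in electronic energy between the separate, relaxed molecules of the two sides at ωB97M-V/def2-TZVP//B3LYP-D3(BJ)/def2-SVP in the gas phase. The blind forecast of -47.0 kcal/mol for the reaction energy in electronic energy between the separate, relaxed molecules of the two sides at ωB97M-V/def2-TZVP//B3LYP-D3(BJ)/def2-SVP in the gas phase was 16.7 kcal/mol too high.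

Now keep the structures fixed and vary the method: on the geometries optimised at B3LYP-D3(BJ)/def2-SVP, the saddle point's and those of the minima on both sides, the barrier in electronic energy above the separated molecules in the gas phase comes to 5.8 kcal/mol at B3LYP-D3(BJ)/def2-SVP, 10.0 kcal/mol at B3LYP/6-31G(d), 4.6 kcal/mol at B3LYP-D3(BJ)/6-31G(d) and 8.6 kcal/mol at ωB97M-V/def2-TZVP. Set against the method of the geometry itself, in electronic energy in the gas phase, the change from B3LYP-D3(BJ)/def2-SVP to B3LYP/6-31G(d)//B3LYP-D3(BJ)/def2-SVP raises the barrier, counted from the separated molecules, by 4.3 kcal/mol. With the other small basis, in electronic energy in the gas phase, the change from B3LYP-D3(BJ)/def2-SVP to B3LYP-D3(BJ)/6-31G(d)//B3LYP-D3(BJ)/def2-SVP lowers the barrier, counted from the separated molecules, by 1.2 kcal/mol.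

The surroundings come next. For toluene, going from the gas phase to a conductor-like polarizable continuum model of toluene at B3LYP-D3(BJ)/def2-SVP, in electronic energy, moves the barrier, counted from the separated molecules, by 0.4 kcal/mol, which counts as about the same, and going from the gas phase to the SMD (solvation model based on density) continuum model of toluene at B3LYP-D3(BJ)/def2-SVP, in electronic energy, moves the barrier, counted from the separated molecules, by 0.9 kcal/mol, which counts as about the same. For acetonitrile, going from the gas phase to a conductor-like polarizable continuum model of acetonitrile at B3LYP-D3(BJ)/def2-SVP, in electronic energy, moves the barrier, counted from the separated molecules, by 0.8 kcal/mol, which counts as about the same. In the remaining model, going from the gas phase to the SMD (solvation model based on density) continuum model of acetonitrile at B3LYP-D3(BJ)/def2-SVP, in electronic energy, lowers the barrier, counted from the separated molecules, by 1.8 kcal/mol.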